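What could the forecaster see, and what was hidden? It had the drawn structures, the changing bonds, the level and the medium; no energy, no length and no bond order had reached it. The structures themselves are quickly read: partner A is `O[CH:2]1O[CH:9]1[OH:4]`, which bears C2, O4, H4 and C9, and partner B is `[CH2:6]=[CH:8]C`, which bears C6 and C8. Partner A is a three-membered ring of two carbons and one oxygen, and each ring carbon bears a hydroxyl group. Partner B is an alkene with a methyl group on C8. In the step, C2-C9 breaks and O4-H4 breaks, while C2-C6 forms and H4-C8 forms. The product `CCCC(O)OC=O` is an open chain that ends in a formyl group.

How did the forecaster get from there to a barrier? The forecaster reasoned that the ring bond, with an oxygen on each of its carbons, would be weak and polarized, but was mistaken on the second point: the two carbons bear identical groups, so the bond is not polarized in partner A. It reasoned that the lone pairs of the neighbouring oxygens would help the cleavage. The forecaster thought that opening the ring and making a carbonyl group would release much energy, and that this would pull the transition state toward the reactant side. Against that, it reasoned that a sigma bond would still have to be broken against an ordinary alkene. The expected barrier was therefore thought to lie below that of a common ene reaction. For the geometry, the forecaster pictured a ring bond that would be stretched yet still uncleaved. The hydrogen was expected to sit roughly midway between O4 and C8. On balance the transition state should be central.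

What has to be known first is the geometry at the saddle point, where the reacting atoms close a ring of six atoms. For the migrating hydrogen, the optimised structure has H4-C8 at 1.25 Å at the transition state. The forecast of 1.45 Å for H4-C8 is 0.20 Å longer than the calculated value. And the ring bond? It starts from C2-C9 at 1.47 Å at the reactant end of the path, and the saddle point shows C2-C9 at 1.71 Å at the transition state. On this distance, the forecast of 2.05 Å for C2-C9 is 0.34 Å longer than the calculated value.

How far have the bonds come? A convention is needed here: the bond orders are of Wiberg's kind, in the IAO basis and the charges are IAO charges, at B3LYP-D3(BJ)/def2-SVP. In that measure, O4-H4 stands at 63% of its change in bond order at the transition state, and H4-C8 stands at 57% of its change in bond order. For the two carbon-carbon bonds, C2-C9 stands at 39% of its change in bond order, and C2-C6 stands at 29% of its change in bond order. Across the set, the four forming and breaking bonds have made 47% of their change in bond order on average. As to the place of the saddle point on the path, the blind forecast that the transition state would be central holds: the transition state is central.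

How high is the climb? The energies need their convention too: unless something else is named, an energy here is an electronic energy at M06-2X/def2-TZVP on geometries from B3LYP-D3(BJ)/def2-SVP in the gas phase, and a barrier is counted from the complex of the two partners. The calculation finds a barrier of 53.1 kcal/mol in electronic energy above the complex of the two partners at M06-2X/def2-TZVP//B3LYP-D3(BJ)/def2-SVP in the gas phase. Set against this number, the blind forecast of 35.0 kcal/mol for the barrier in electronic energy above the complex of the two partners at M06-2X/def2-TZVP//B3LYP-D3(BJ)/def2-SVP in the gas phase lies 18.1 kcal/mol under the calculated value.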